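`CC(C)(C)C[CH2:4][c:7]1[n:2][o:5][c:6](=O)[o:3]1>>CC(C)(C)C[CH2:4][N:2]=[C:7]=[O:3].O=[C:6]=[O:5]`

`CC(=O)C[CH2:4][c:7]1[n:2][o:5][c:6](=O)[o:3]1>>CC(=O)C[CH2:4][N:2]=[C:7]=[O:3].O=[C:6]=[O:5]`

One class holds both reactions shown: taken from left to right as drawn, either one is a loss of carbon dioxide from a dioxazolone to an isocyanate (the Lossen type).

The one change between the two structures lies at the open end of the chain: the tert-butyl member carries a tert-butyl group where the acetyl member carries an acetyl group. The left-hand side of each reaction is one molecule, a five-membered ring with a carbonyl group and a side chain of two methylene carbons. The ring runs C7, N2, O5, C6, O3 and closes back on C7; C6 bears the carbonyl oxygen, and C7 bears the methylene carbon C4. The right-hand side is two molecules: an isocyanate, in which C4 carries the group of N2, C7 and O3, and carbon dioxide, which holds C6 and O5. The bond changes are the same in both reactions. C4-N2 forms. C7-O3 rises to a double bond, and O5-C6 rises to a double bond. C4-C7 breaks, N2-O5 breaks, and C6-O3 breaks. On both sides of each reaction, the changed group stands on the unlabelled methylene carbon bonded to C4: it is on no atom whose bonds change and next to none, with that methylene carbon between it and C4.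

In the solvent model no structure is relaxed again: reactants and products stand as optimised in the gas phase; right-hand side less left-hand side, taken between the separate, relaxed molecules of the two sides: that is either member's reaction energy; lower means further towards the negative; at 1.0 kcal/mol or less apart, two reaction energies are too close to call; the four reaction energies are electronic energies, computed at B3LYP-D3(BJ)/def2-SVP.

In the gas phase the tert-butyl member shows a reaction energy of -38.0 kcal/mol, the acetyl member one of -38.7 kcal/mol; with a difference of 0.7 kcal/mol no lower member is named.

In a conductor-like polarizable continuum model of acetonitrile, -36.8 kcal/mol is computed as the reaction energy of the tert-butyl member, -38.1 kcal/mol as that of the acetyl member: the acetyl member is lower in reaction energy by 1.3 kcal/mol.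

Subtracting the tert-butyl member's reaction energy from the acetyl member's gives the energy of a formal exchange: the acetyl member's reaction forwards, the tert-butyl member's backwards.

As the medium changes, the tert-butyl member's reaction energy shifts by +1.2 kcal/mol, the acetyl member's by +0.6 kcal/mol; the difference reads -0.7 kcal/mol in the gas phase and -1.3 kcal/mol in the conductor-like model of acetonitrile and so changes by 0.6 kcal/mol.

For 269 counted pairs from 190 reactions of the class, the median shift of a reaction energy is 1.1 kcal/mol in size, the median change of a difference 0.2 kcal/mol; eight in ten differences change by 0.5 kcal/mol or less; of 104 pairs with a lower member in the gas phase, that member is still the lower in the conductor-like model of acetonitrile in 96, the other one in none, and the call is too close in 8; the pairs counted for the class include this pair.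

For one more pair from the class, take the difference in the conductor-like model of acetonitrile to be its value in the gas phase: within 0.5 kcal/mol of that value eight times out of ten; in 96 of the 104 ranked pairs the lower member stays the same; single reaction energies are shifted at least twice as much, 1.1 kcal/mol against 0.2 kcal/mol in the median; whether the continuum model is right in itself, these counts do not say.

For this pair the rule is off by 0.6 kcal/mol, a miss outside the 0.5 kcal/mol that covers eight pairs in ten; in the gas phase no lower member can be named, while in the conductor-like model of acetonitrile the acetyl member lies lower.

How often such an estimate holds was counted on some computed cases of the class; for further cases it may hold less often.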